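As drawn, `C1C[C@H:6]2[CH2:1][CH2:7][C@@H:9]12` consists of two four-membered rings that share the bond between C6 and C9. Each of these two carbons carries one hydrogen. On one side they are joined to the two methylene groups C1 and C7; on the other side two further methylene groups, which bear no label, complete the second ring. No heteroatom and no substituent other than hydrogen sits on or next to the reacting atoms. The products are `[CH:6]1=[CH:9]CC1` and `[CH2:1]=[CH2:7]`. To reach them, C1-C6 breaks and C9-C7 breaks, C9-C6 rises to a double bond within the ring that remains, and C7-C1 rises to a double bond in the fragment that leaves. The four reacting atoms are the four members of one ring, and the two breaking bonds occupy equivalent places in the drawing.

What would one expect from these structures alone? The forecaster reasoned that a thermal cleavage of both bonds in a four-electron ring process should avoid a synchronous motion. It therefore expected a path in two stages, in which one breaking bond would stretch while the other would give way only beyond the saddle point. The forecaster judged the two bonds equivalent by symmetry, and it thought the choice of leader arbitrary, settling on C1-C6 as the bond that should change before C9-C7. The forecaster argued that the fragmentation should be uphill, so that the transition state should be late. For the barrier, the forecaster thought of the cost of breaking an unactivated carbon-carbon bond, which it expected to be eased by the release of ring tension in the reactant.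

Two conventions are needed to follow the path from the reactant end: unless something else is named, an energy here is an electronic energy at B3LYP-D3(BJ)/def2-SVP in the gas phase, and a barrier is counted from the minimum at the reactant end of the path, and the bond orders are of Wiberg's kind, in the IAO basis. The place to look at the start is the pair of ring bonds that tie C1 and C7 to the shared edge: 1% into the stretch of the path in which the bonds change, the electronic energy at B3LYP-D3(BJ)/def2-SVP in the gas phase stands at 35.7 kcal/mol above the minimum at the reactant end of the path; C9-C7 is 1.72 Å long (bond order 0.96), C1-C6 is 1.74 Å long (0.94).

The next place to look is the top of the profile, again at the same two bonds. There, 65% into that stretch the energy stands at 99.3 kcal/mol; C9-C7 is 2.03 Å long (bond order 0.36), C1-C6 is 2.04 Å long (0.34). On the location of the saddle point: the blind forecast that the transition state would be late holds: judged by how far the bond changes have come, the transition state is late. At that geometry C1-C6 and C9-C7 are about equally far along at the transition state.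

How do the two cleavages stand relative to each other along the path? On the sequence: the blind forecast that C1-C6 would change before C9-C7 along the path stays open: the calculation does not settle it. On the shape of the path: the forecast that the path would run in two stages does not hold: along the path the bonds change in one stage.

There remains the height of the climb. For this cycloreversion the calculation gives a barrier of 99.3 kcal/mol in electronic energy above the minimum at the reactant end of the path at B3LYP-D3(BJ)/def2-SVP in the gas phase. A single-point evaluation on the same geometries gives a barrier of 101.3 kcal/mol in electronic energy above the minimum at the reactant end of the path at ωB97M-V/def2-TZVP//B3LYP-D3(BJ)/def2-SVP in the gas phase. On the barrier height: the blind forecast of 48.0 kcal/mol for the barrier in electronic energy above the minimum at the reactant end of the path at B3LYP-D3(BJ)/def2-SVP in the gas phase came out 51.3 kcal/mol too low.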